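In `O=[C:2]=[C:4](Cl)Cl`, C4 bears two chlorine atoms and is doubly bonded to C2, which carries the oxygen. In `CCC(C)(C)[C:1]#[CH:3]`, the triple bond joins C3, which bears a hydrogen, to C1, which bears a quaternary carbon with two methyl groups and an ethyl group. The reaction as drawn is `O=[C:2]=[C:4](Cl)Cl.CCC(C)(C)[C:1]#[CH:3]>>CCC(C)(C)[C:1]1=[CH:3][C:2](=O)[C:4]1(Cl)Cl`. C4-C1 and C2-C3 are the new bonds, C4-C2 drops to a single bond, and C3-C1 is drawn as a double bond in the product. The product as drawn holds a four-membered ring.

As drawn, from left to right, this step is a [2+2] cycloaddition of a ketene with an alkyne to a cyclobutenone.

This one step leaves several questions open. How high is its barrier? In which kind of energy, at which level, in which medium? How far apart do the figures for one saddle point lie?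

A convention has to stand before any figure: unless something else is named, an energy here is an electronic energy at ωB97M-V/def2-TZVP on geometries from B3LYP-D3(BJ)/def2-SVP in the gas phase and a barrier is counted from the separated molecules. The calculation finds a 12.8 kcal/mol barrier above the separated molecules, in electronic energy at ωB97M-V/def2-TZVP//B3LYP-D3(BJ)/def2-SVP in the gas phase.

Now the kind of energy changes, on the same structures, beginning with the zero-point term. The step then shows a 13.2 kcal/mol barrier above the separated molecules, in electronic energy with zero-point energy at ωB97M-V/def2-TZVP//B3LYP-D3(BJ)/def2-SVP in the gas phase. Next comes a 12.9 kcal/mol barrier above the separated molecules, in enthalpy at ωB97M-V/def2-TZVP//B3LYP-D3(BJ)/def2-SVP in the gas phase. Free energy is the following kind, and the step shows a 25.2 kcal/mol barrier above the separated molecules, in free energy (harmonic, 1 atm) at ωB97M-V/def2-TZVP//B3LYP-D3(BJ)/def2-SVP in the gas phase. The treatment of the low modes is the next thing to change, and it brings a 26.4 kcal/mol barrier above the separated molecules, in free energy (low modes after Grimme, 1 atm) at ωB97M-V/def2-TZVP//B3LYP-D3(BJ)/def2-SVP in the gas phase.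

A standard state names the pressure or concentration to which every species is referred when a free energy is quoted. The concentration standard brings a 23.3 kcal/mol barrier above the separated molecules, in free energy (harmonic, 1 M) at ωB97M-V/def2-TZVP//B3LYP-D3(BJ)/def2-SVP in the gas phase. With the low modes treated as the previous sentence but one described, the step has a 24.5 kcal/mol barrier above the separated molecules, in free energy (low modes after Grimme, 1 M) at ωB97M-V/def2-TZVP//B3LYP-D3(BJ)/def2-SVP in the gas phase. Seen from the level of the geometries, the barrier, counted from the separated molecules, rises by 10.5 kcal/mol when free energy (harmonic, 1 M) takes the place of electronic energy at B3LYP-D3(BJ)/def2-SVP in the gas phase.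

The geometries now stay as they are, and the functional and basis set vary. With the saddle point and the minima on both sides kept as optimised at B3LYP-D3(BJ)/def2-SVP, the barrier in electronic energy above the separated molecules in the gas phase comes to 6.1 kcal/mol at B3LYP-D3(BJ)/def2-SVP, 8.9 kcal/mol at M06-2X/6-31G(d), 3.7 kcal/mol at PBE0-D3(BJ)/def2-SVP, 13.0 kcal/mol at ωB97X-D/def2-TZVP and 12.8 kcal/mol at ωB97M-V/def2-TZVP. Three of these levels can also be read against the level of the geometries. Set against B3LYP-D3(BJ)/def2-SVP, M06-2X/6-31G(d)//B3LYP-D3(BJ)/def2-SVP raises the barrier, counted from the separated molecules, by 2.8 kcal/mol; both barriers are in electronic energy in the gas phase. In the same comparison, set against B3LYP-D3(BJ)/def2-SVP, PBE0-D3(BJ)/def2-SVP//B3LYP-D3(BJ)/def2-SVP lowers the barrier, counted from the separated molecules, by 2.4 kcal/mol; both barriers are in electronic energy in the gas phase. And for the third, set against B3LYP-D3(BJ)/def2-SVP, ωB97X-D/def2-TZVP//B3LYP-D3(BJ)/def2-SVP raises the barrier, counted from the separated molecules, by 6.9 kcal/mol; both barriers are in electronic energy in the gas phase.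

The medium comes last, with two continuum models for each of two solvents. The barrier, counted from the separated molecules, falls by 1.6 kcal/mol on the way from the gas phase into a conductor-like polarizable continuum model of toluene, at B3LYP-D3(BJ)/def2-SVP, in electronic energy, and the barrier, counted from the separated molecules, falls by 2.2 kcal/mol on the way from the gas phase into the SMD (solvation model based on density) continuum model of toluene, at B3LYP-D3(BJ)/def2-SVP, in electronic energy. The barrier, counted from the separated molecules, falls by 3.1 kcal/mol on the way from the gas phase into a conductor-like polarizable continuum model of acetonitrile, at B3LYP-D3(BJ)/def2-SVP, in electronic energy, and the barrier, counted from the separated molecules, falls by 4.2 kcal/mol on the way from the gas phase into the SMD (solvation model based on density) continuum model of acetonitrile, at B3LYP-D3(BJ)/def2-SVP, in electronic energy.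

The path ends at `CCC(C)(C)C1=CC(=O)C1(Cl)Cl`. The step has a reaction energy that comes to -52.1 kcal/mol between the minima at the two ends of the path, in electronic energy at ωB97M-V/def2-TZVP//B3LYP-D3(BJ)/def2-SVP in the gas phase. It also has a reaction energy that comes to -53.2 kcal/mol between the minima at the two ends of the path, in electronic energy at B3LYP-D3(BJ)/def2-SVP in the gas phase.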